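`CC(=O)[CH:2]=[N+:4]=[N-:3].C1[CH:9]=[CH:7]1`

The bonds change within a ring of five atoms at the saddle point: C2, N4 and N3 of the diazo compound, C7 and C9 of the alkene. The whole step is `CC(=O)[CH:2]=[N+:4]=[N-:3].C1[CH:9]=[CH:7]1>>CC(=O)[C@@H:2]1[N:4]=[N:3][C@@H:7]2C[C@H:9]12`.

What does each molecule bring? The diazo ketone `CC(=O)[CH:2]=[N+:4]=[N-:3]` carries an acetyl group on C2; C2 is drawn with a double bond to N4, which bears the positive formal charge, and N4 with a double bond to N3, which bears the negative one. The alkene `C1[CH:9]=[CH:7]1` is a ring of three carbons, and C9 and C7 are the two ends of its double bond.

Which bonds must change to reach `CC(=O)[C@@H:2]1[N:4]=[N:3][C@@H:7]2C[C@H:9]12`? C2-C9 forms and N3-C7 forms, one at each end of the three-atom chain. C2-N4 drops to a single bond, and C9-C7 drops to a single bond. Between N4 and N3 the drawing keeps a double bond, now free of formal charges. The product joins its new ring to the old three-membered one along the bond between C7 and C9.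

Where do the geometries come from? The saddle point, with the acetyl carbonyl group s-cis to the C2-N4 bond, and the minima on both sides of it were optimised at B3LYP-D3(BJ)/def2-SVP in the gas phase. Each further level is a single point on those structures.

What is open, then? How high is the barrier at the level of the geometries? What do the other four levels make of the same step? How far does each of them stand from the first?

A convention comes before any energy: unless something else is named, an energy here is an electronic energy at B3LYP-D3(BJ)/def2-SVP in the gas phase, and a barrier is counted from the separated molecules.

How high is the barrier, level by level? According to the calculations, the barrier in electronic energy above the separated molecules in the gas phase, always with the saddle point and the minima on both sides as optimised at B3LYP-D3(BJ)/def2-SVP, comes to 8.9 kcal/mol at B3LYP-D3(BJ)/def2-SVP, 14.8 kcal/mol at B3LYP/6-31G(d), 15.8 kcal/mol at B3LYP/def2-SVP, 13.6 kcal/mol at ωB97X-D/6-311+G(d,p) and 12.2 kcal/mol at ωB97X-D/def2-SVP.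

What does the step release? At the level of the geometries the computed result is a reaction energy of -51.5 kcal/mol in electronic energy between the separate, relaxed molecules of the two sides at B3LYP-D3(BJ)/def2-SVP in the gas phase. Next come a reaction energy of -48.9 kcal/mol in electronic energy between the separate, relaxed molecules of the two sides at B3LYP/6-31G(d)//B3LYP-D3(BJ)/def2-SVP in the gas phase and a reaction energy of -45.4 kcal/mol in electronic energy between the separate, relaxed molecules of the two sides at B3LYP/def2-SVP//B3LYP-D3(BJ)/def2-SVP in the gas phase. The remaining two levels yield a reaction energy of -55.9 kcal/mol in electronic energy between the separate, relaxed molecules of the two sides at ωB97X-D/6-311+G(d,p)//B3LYP-D3(BJ)/def2-SVP in the gas phase and a reaction energy of -58.5 kcal/mol in electronic energy between the separate, relaxed molecules of the two sides at ωB97X-D/def2-SVP//B3LYP-D3(BJ)/def2-SVP in the gas phase.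

How does each barrier stand against that of the geometries' own level? Taken in the same order of levels, in electronic energy in the gas phase, the change from B3LYP-D3(BJ)/def2-SVP to B3LYP/6-31G(d)//B3LYP-D3(BJ)/def2-SVP raises the barrier, counted from the separated molecules, by 5.9 kcal/mol. In electronic energy in the gas phase, the change from B3LYP-D3(BJ)/def2-SVP to B3LYP/def2-SVP//B3LYP-D3(BJ)/def2-SVP raises the barrier, counted from the separated molecules, by 6.9 kcal/mol. In electronic energy in the gas phase, the change from B3LYP-D3(BJ)/def2-SVP to ωB97X-D/6-311+G(d,p)//B3LYP-D3(BJ)/def2-SVP raises the barrier, counted from the separated molecules, by 4.7 kcal/mol. In electronic energy in the gas phase, the change from B3LYP-D3(BJ)/def2-SVP to ωB97X-D/def2-SVP//B3LYP-D3(BJ)/def2-SVP raises the barrier, counted from the separated molecules, by 3.3 kcal/mol.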